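`C/[N+:2]([CH2-:8])=[CH:3]/C.CS[C:5]#[C:1]C`

Notes to self: one change, at C3. Drawn, the methyl member is `C/[N+:2]([CH2-:8])=[CH:3]/C.CS[C:5]#[C:1]C>>CS[C:5]1=[C:1](C)[C@H:3](C)[N:2](C)[CH2:8]1` and the hydrogen member is `C[N+:2](=[CH2:3])[CH2-:8].CS[C:5]#[C:1]C>>CS[C:5]1=[C:1](C)[CH2:3][N:2](C)[CH2:8]1`. The alkyne `C[C:1]#[C:5]SC` is the same both times, with a methyl group on C1 and a methylthio group on C5. On the ylide side, N2 carries a methyl group in both members and C8 is a bare methylene end. C3 carries two hydrogens in the hydrogen member, and one hydrogen and one methyl group in the methyl member. The product of the methyl member has a stereocentre at C3, while the hydrogen member's product has a methylene group there.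

What has to happen: C3-C1 forms and C8-C5 forms. C3-N2 drops to a single bond, and the triple bond C1-C5 drops to a double bond. The product ring holds C1, C3, N2, C8 and C5. The varied group therefore sits directly on an atom that gains a bond.

The forecaster reasoned that the methyl group would stand in the way exactly where C3-C1 forms. The forecaster argued that this bond would join two substituted carbons in the methyl member but have one bare end in the hydrogen member. It thought that a methyl group on C3 would also make that end less electrophilic. The forecaster expected the hydrogen member to have the lower barrier and guessed a clear gap to the methyl member.

Unless something else is named, barriers are counted from the separated molecules and given in electronic energy, in the gas phase, at ωB97M-V/def2-TZVP//B3LYP-D3(BJ)/def2-SVP. Now the order of the two barriers. The blind forecast that the hydrogen member would have the lower barrier holds: the barrier in electronic energy above the separated molecules at ωB97M-V/def2-TZVP//B3LYP-D3(BJ)/def2-SVP in the gas phase for the methyl member, 0.2 kcal/mol, is higher than that for the hydrogen member, -1.5 kcal/mol. The blind forecast of 2.0 kcal/mol for the gap by which the hydrogen member would lie below the other, both barriers taken in electronic energy above the separated molecules at ωB97M-V/def2-TZVP//B3LYP-D3(BJ)/def2-SVP in the gas phase, came out 0.3 kcal/mol too large, which counts as a hit.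

Side by side, the barrier in electronic energy above the separated molecules at ωB97M-V/def2-TZVP//B3LYP-D3(BJ)/def2-SVP in the gas phase of the methyl member lies 1.7 kcal/mol above that of the hydrogen member. Beside this, the barrier in electronic energy above the separated molecules at B3LYP-D3(BJ)/def2-SVP in the gas phase for the methyl member, -2.8 kcal/mol, is higher than that for the hydrogen member, -4.2 kcal/mol.

On to the two transition states, and the bond on the atom that carries the change. C3-C1 at the transition state of the methyl member, 2.43 Å, is shorter than that bond at the transition state of the hydrogen member, 2.50 Å. The next bond to ask about is the one at the methylene end. C8-C5 at the transition state of the methyl member, 2.56 Å, is shorter than that bond at the transition state of the hydrogen member, 2.60 Å.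

Now each member on its own. C8-C5 at the transition state of the methyl member, 2.56 Å, is longer than C3-C1, 2.43 Å. C8-C5 at the transition state of the hydrogen member, 2.60 Å, is longer than C3-C1, 2.50 Å.

Lengths are one measure, bond orders another, and here the bond orders are of Wiberg's kind, in the IAO basis, at B3LYP-D3(BJ)/def2-SVP. At the transition state of the methyl member, C3-C1 and C8-C5 are about equally far along, and C3-C1 and C8-C5 are about equally far along at the transition state of the hydrogen member. Across the pair, the two members are about the same in the share of its change in bond order that C3-C1 has made and the share of its change in bond order that C8-C5 has made, all at the transition state. On the position along the path, the transition state is early in both members.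

The step ends in the product ring, and the reaction energy in electronic energy between the separate, relaxed molecules of the two sides at ωB97M-V/def2-TZVP//B3LYP-D3(BJ)/def2-SVP in the gas phase for the hydrogen member, -87.1 kcal/mol, is lower than that for the methyl member, -85.4 kcal/mol.

Does the C3-C1 distance at the transition state go along with the barrier in this pair?

In this pair the lower barrier in electronic energy above the separated molecules at ωB97M-V/def2-TZVP//B3LYP-D3(BJ)/def2-SVP in the gas phase goes with the longer C3-C1 distance at the transition state.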